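Take the step as drawn, `CC(C)(c1ccc(Br)cc1)[C:9]#[CH:3].Cl[B:7](Cl)[Cl:1]>>CC(C)(c1ccc(Br)cc1)/[C:9](=[CH:3]/[B:7](Cl)Cl)[Cl:1]`, and look at what sits on the reacting atoms. The alkyne carbon C3 carries one hydrogen and nothing else. Its neighbour C9 carries a carbon with two methyl groups and a benzene ring. That ring has six carbons and a bromine opposite the point of attachment. On the other molecule, B7 carries three chlorines, and one of them is Cl1.

What must change? Compare the two sides of the arrow. C3-B7 forms, C9-Cl1 forms and B7-Cl1 breaks, while C3-C9 is triple on the left and double on the right. So Cl1 ends up on C9, and B7 ends up on C3 with two chlorines left. The step drawn here, read from left to right, is a haloboration of an alkyne, boron and the halogen adding to one side over four centres.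

Now, how high is the saddle point on this path? From where do you count it? And does the answer stay put when you change the method? Take these one at a time.

Take one convention from here on: unless the sentence names something else, read every energy as electronic energy at ωB97M-V/def2-TZVP on geometries from B3LYP-D3(BJ)/def2-SVP in the gas phase and every barrier as measured from the separated molecules. On that footing the step has a barrier that comes to 10.4 kcal/mol in electronic energy above the separated molecules at ωB97M-V/def2-TZVP//B3LYP-D3(BJ)/def2-SVP in the gas phase.

Now move the zero. The two molecules also form a complex, and you can start the count there instead. What do you get? The same saddle point then carries a barrier that comes to 15.8 kcal/mol in electronic energy above the complex of the two partners at ωB97M-V/def2-TZVP//B3LYP-D3(BJ)/def2-SVP in the gas phase.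

How far apart do the two zeros lie on the level that produced the geometries? Counted from the complex of the two partners the barrier in electronic energy at B3LYP-D3(BJ)/def2-SVP in the gas phase is 8.2 kcal/mol higher than counted from the separated molecules. Keep basis-set superposition in mind: with a double-zeta basis, partners that sit close use each other's basis functions, so the complex and the saddle point both come out a few kcal/mol too low relative to the separated molecules.

That settles the starting point, so let us turn to the method. Keep every structure as it is and change only the level. What does each one give? With the saddle point and the minima on both sides kept as optimised at B3LYP-D3(BJ)/def2-SVP, the barrier in electronic energy above the separated molecules in the gas phase comes to 5.5 kcal/mol at B3LYP-D3(BJ)/def2-SVP, 9.1 kcal/mol at M06-2X/6-31G(d), 6.6 kcal/mol at PBE0-D3(BJ)/def2-TZVP, 12.4 kcal/mol at ωB97X-D/def2-TZVP and 10.4 kcal/mol at ωB97M-V/def2-TZVP.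

How large is each shift against the level of the geometries? Go through them in turn. From B3LYP-D3(BJ)/def2-SVP to M06-2X/6-31G(d)//B3LYP-D3(BJ)/def2-SVP the barrier, counted from the separated molecules, rises by 3.6 kcal/mol; both barriers are in electronic energy in the gas phase. Next, from B3LYP-D3(BJ)/def2-SVP to PBE0-D3(BJ)/def2-TZVP//B3LYP-D3(BJ)/def2-SVP the barrier, counted from the separated molecules, rises by 1.1 kcal/mol; both barriers are in electronic energy in the gas phase. Last, from B3LYP-D3(BJ)/def2-SVP to ωB97X-D/def2-TZVP//B3LYP-D3(BJ)/def2-SVP the barrier, counted from the separated molecules, rises by 6.9 kcal/mol; both barriers are in electronic energy in the gas phase.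

Where does the step lead, then? You have two levels to read it on. The path has a reaction energy of -15.6 kcal/mol in electronic energy between the minima at the two ends of the path at B3LYP-D3(BJ)/def2-SVP in the gas phase. It also has a reaction energy of -14.0 kcal/mol in electronic energy between the minima at the two ends of the path at ωB97M-V/def2-TZVP//B3LYP-D3(BJ)/def2-SVP in the gas phase.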